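At the reactant end of the path, before any bond has started to change, the atoms are still divided between two molecules, and the reaction as drawn is `C[C:1]#[N+:5][CH2-:3].CC(C)N(C)[C:4]#[N:2]>>CC(C)N(C)[C:4]1=[N:2][CH2:3][N:5]=[C:1]1C`. As drawn, from left to right, this step is a 1,3-dipolar cycloaddition of a nitrile ylide to a nitrile.

The ylide is `C[C:1]#[N+:5][CH2-:3]`. Its reacting atoms form a chain that runs from C1 through N5 to C3. As drawn, C1 is triply bonded to N5 and bears a methyl group, its one substituent. N5 carries the formal positive charge and has no group of its own: its two neighbours are C1 and C3. C3 is a methylene end, with two hydrogens and the formal negative charge.

The nitrile is `CC(C)N(C)[C:4]#[N:2]`. Its reacting atoms are C4 and N2, joined by a triple bond as drawn. N2 is the terminal atom and bears no group. C4 bears an amino nitrogen, and this nitrogen holds a methyl group and an isopropyl group. The reacting carbon of the nitrile therefore has a nitrogen substituent, and the reacting carbon at the far end of the ylide has a carbon substituent.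

The product is `CC(C)N(C)[C:4]1=[N:2][CH2:3][N:5]=[C:1]1C`. Two bonds form in this step. The new bond C1-C4 joins the methyl-bearing carbon of the ylide to the nitrile carbon, and the new bond C3-N2 joins the methylene end to the nitrile nitrogen. C4-N2 drops to a double bond. Read around the product, the ring runs from C4 to N2, on to C3 and N5, then to C1 and back to C4, a ring of five atoms. The methylene carbon C3 stands between the two ring nitrogens, and it keeps its two hydrogens. N5 is now doubly bonded to C1, and the formal charges on N5 and C3 are gone from the drawn product. C1 keeps its methyl group and C4 keeps its amino group, with the methyl and isopropyl groups still on that nitrogen, so the two substituents sit on neighbouring ring carbons. All atoms of the two reactants end up in this one product.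

Counted from the complex of the two partners, the energies are electronic, at B3LYP-D3(BJ)/def2-SVP in the gas phase; how far a bond has come is measured by the share made of its change in Wiberg bond order from end to end of the path. This step's barrier is 13.2 kcal/mol and its reaction energy -59.3 kcal/mol. At the saddle point C1-C4 measures 2.39 Å (bond order 0.24) and C3-N2 measures 2.32 Å (bond order 0.22). On the mean the two forming bonds have come 22% of their way at the saddle point; the 32 steps of its class computed alike show a median of 23%, eight of ten between 18% and 24%: this step lies inside that span. Of these steps the half with a reaction energy of -57.0 kcal/mol or under has its saddle points at a median of 22%, the other half at 24%: in this class the bonds have come less far at the saddle points of the more downhill steps; this step is of the more downhill half. Taken class by class, 154 classes computed alike: the classes' saddle points lie at a median of 26% in the third with the most downhill median reaction energies (-108.0 kcal/mol to -35.0 kcal/mol), 39% in the middle third, 51% in the third at the uphill end (-10.0 kcal/mol to +38.3 kcal/mol); this step's class, at -57.0 kcal/mol, belongs to the first third; for related steps textbooks know this direction, the more downhill the earlier the saddle point, as the Hammond postulate. On a next step of this step's class allow for 5 points to either side of the class's median: eight of ten or more of its steps lie within that; less far the more downhill that next step is.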